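Question: for the rearrangement `C[C:4](C)([N:3]=[CH2:6])[CH:2]=O>>C[C:4](C)=[N:3][CH2:6][CH:2]=O`, how high is the barrier, how long are the two changing carbon-carbon bonds at the saddle point, and where does the saddle point stand between the two sides?

On seeing the structures, the forecaster thought of a formyl group handed from one carbon to another, with the nitrogen as the bridge between them. The forecaster pictured a bridged arrangement in which the formyl carbon would keep partial bonds to both carbons at once. The forecaster reasoned that the carbonyl group could support the carbon that gives up the formyl group, and that the imine could supply what the receiving carbon needs. It reasoned that a carbon group shifting in a neutral molecule with no catalyst should nevertheless be costly, and that the two methyl groups would add nothing special. The forecaster judged that the product should be the more stable side, since its imine carbon would carry two alkyl groups. From that the forecaster inferred a breaking bond that should be stretched but would remain the shorter of the two partial bonds. In its final word, the forecaster expected a central transition state.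

What the drawings themselves show is this. In the reactant `C[C:4](C)([N:3]=[CH2:6])[CH:2]=O`, the carbon C4 carries two methyl groups, the nitrogen N3 and the formyl carbon C2, and N3 is doubly bonded to the methylene carbon C6. In the product `C[C:4](C)=[N:3][CH2:6][CH:2]=O`, C2 is attached to C6, and the double bond to nitrogen lies on the side of C4. Between the two pictures C4-C2 breaks and C6-C2 forms. The bond C6-N3 drops to a single bond, and C4-N3 rises to a double bond. The reacting atoms C2, C4, N3 and C6 make up a ring of four atoms at the transition state.

Now to the geometry of that ring. The calculation gives lengths of 2.11 Å for C4-C2 and 2.10 Å for C6-C2 at the transition state. To say how much bonding is in these contacts a definition is needed: charges are IAO charges and bond orders are Wiberg bond orders in the IAO basis, at B3LYP-D3(BJ)/def2-SVP on the data set's geometries. The calculation finds a bond order of 0.37 for C4-C2 at the transition state and a bond order of 0.40 for C6-C2. The two bonds to nitrogen come out with a bond order of 1.35 for C6-N3 and a bond order of 1.31 for C4-N3. On how far each carbon-carbon bond has changed: C4-C2 stands at 61% of its change in bond order, and C6-C2 stands at 39% of its change in bond order. For the pair as a whole, on average the two forming and breaking bonds stand at 50% of their change in bond order. The charges on the three carbons of the ring show C2 with a charge of 0.25 e, C6 with a charge of -0.25 e and C4 with a charge of 0.09 e.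

The remaining part of the question concerns energy, and a convention comes with it: what follows is electronic energy at B3LYP-D3/TZVP in the gas phase wherever nothing else is named, with each barrier counted from the reactant as the data set optimised it on its own. Bond orders and charges are ours, at B3LYP-D3(BJ)/def2-SVP on the geometries of the RGD1 data set; the energies are that set's own, at B3LYP-D3/TZVP; the set assigned the saddle point to this reaction with a trained classifier, and it reports no path followed from it at a DFT level. The data set lists this step in the opposite direction: the side told here as the reactant is the one that it lists as the product, and the barrier told here is counted from the data set's own energies of the saddle point and of that side. For the shift of the formyl group the calculation gives a barrier of 63.9 kcal/mol in electronic energy at B3LYP-D3/TZVP in the gas phase (above the reactant as the data set optimised it on its own). Between the two sides it gives a reaction energy of -5.3 kcal/mol in electronic energy at B3LYP-D3/TZVP in the gas phase (between the molecules of the two sides, each as the data set optimised it on its own). For the back reaction it gives a reverse barrier in electronic energy at B3LYP-D3/TZVP in the gas phase (above the product as the data set optimised it on its own) that comes to 69.2 kcal/mol.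

The verdicts can now be set down item by item. On the barrier: the blind forecast of 38.0 kcal/mol for the barrier in electronic energy at B3LYP-D3/TZVP in the gas phase (above the reactant as the data set optimised it on its own) lies 25.9 kcal/mol under the calculated value. On the breaking bond: the blind forecast of 1.95 Å for C4-C2 at the transition state is 0.16 Å shorter than the calculated value. On the forming bond: the forecast of 2.20 Å for C6-C2 is 0.10 Å longer than the calculated value and counts as a hit. On the position of the saddle point: the blind forecast that the transition state would be central holds: the saddle point is central.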